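`Fc1cccc([N:2]=[N+:9]=[N-:3])c1.CC(=O)[C:1](C)=[CH2:6]`

How high is the barrier of this step, when one saddle point can be quoted as several different numbers?

Start with the drawing, before any number. On the azide, N2 carries the fluorophenyl ring, N9 stands in the middle of the chain and N3 is the free end. On the other partner, C1 carries a methyl group and an acetyl group, and C6 is a methylene end. Here is the step as drawn: `Fc1cccc([N:2]=[N+:9]=[N-:3])c1.CC(=O)[C:1](C)=[CH2:6]>>CC(=O)[C@@:1]1(C)[N:3]=[N:9][N:2](c2cccc(F)c2)[CH2:6]1`

As drawn, from left to right, this step is a 1,3-dipolar cycloaddition of an azide to an alkene.

The new bonds are N2-C6 and N3-C1, and the product is a five-membered ring.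

From the structures one would expect the ketone's conjugation to help the forward bonding. The forecaster reasoned that the azide would lose its linear delocalization on the way to the ring and that the alkene would lose its conjugation with the ketone. It reasoned that N3-C1 must form at a carbon bearing the methyl and the acetyl group, and that this should cost energy. For the overall energy, the forecaster reasoned that two sigma bonds replacing two pi bonds should release a lot of energy. It expected the quaternary carbon and the lost conjugation to give some of that back.

To talk about heights we need a convention: the level is ωB97M-V/def2-TZVP//B3LYP-D3(BJ)/def2-SVP in the gas phase, the energies are given in electronic energy and a barrier is counted from the separated molecules, unless something else is named. The calculation gives an 18.2 kcal/mol barrier in electronic energy above the separated molecules at ωB97M-V/def2-TZVP//B3LYP-D3(BJ)/def2-SVP in the gas phase. As for the height of the climb, the blind forecast of 23.0 kcal/mol for the barrier in electronic energy above the separated molecules at ωB97M-V/def2-TZVP//B3LYP-D3(BJ)/def2-SVP in the gas phase proved 4.8 kcal/mol too high.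

That is one number of several, and the kinds of energy come next in turn. Zero-point energy enters with a 19.1 kcal/mol barrier in electronic energy with zero-point energy above the separated molecules at ωB97M-V/def2-TZVP//B3LYP-D3(BJ)/def2-SVP in the gas phase. Enthalpy then brings an 18.7 kcal/mol barrier in enthalpy above the separated molecules at ωB97M-V/def2-TZVP//B3LYP-D3(BJ)/def2-SVP in the gas phase. Harmonic free energy brings a 31.7 kcal/mol barrier in free energy (harmonic, 1 atm) above the separated molecules at ωB97M-V/def2-TZVP//B3LYP-D3(BJ)/def2-SVP in the gas phase.

The treatment of low modes after Grimme gives each vibration an entropy between that of a harmonic oscillator and that of a free rotor, the softer the vibration the closer to the rotor, while zero-point energy and enthalpy stay harmonic. With those low modes, the step shows a 32.9 kcal/mol barrier in free energy (low modes after Grimme, 1 atm) above the separated molecules at ωB97M-V/def2-TZVP//B3LYP-D3(BJ)/def2-SVP in the gas phase. Passing to the other standard state, harmonic free energy shows a 29.8 kcal/mol barrier in free energy (harmonic, 1 M) above the separated molecules at ωB97M-V/def2-TZVP//B3LYP-D3(BJ)/def2-SVP in the gas phase. The low-mode treatment in that state has a 31.0 kcal/mol barrier in free energy (low modes after Grimme, 1 M) above the separated molecules at ωB97M-V/def2-TZVP//B3LYP-D3(BJ)/def2-SVP in the gas phase.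

Where the step leads is the last question. The path has a reaction energy that comes to -21.3 kcal/mol in electronic energy between the minima at the two ends of the path at B3LYP-D3(BJ)/def2-SVP in the gas phase. The same path has a reaction energy that comes to -26.5 kcal/mol in electronic energy between the minima at the two ends of the path at ωB97M-V/def2-TZVP//B3LYP-D3(BJ)/def2-SVP in the gas phase. The two sides have a reaction energy that comes to -30.4 kcal/mol in electronic energy between the separate, relaxed molecules of the two sides at ωB97M-V/def2-TZVP//B3LYP-D3(BJ)/def2-SVP in the gas phase. The blind forecast of -16.0 kcal/mol for the reaction energy in electronic energy between the separate, relaxed molecules of the two sides at ωB97M-V/def2-TZVP//B3LYP-D3(BJ)/def2-SVP in the gas phase proved 14.4 kcal/mol too high.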